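Two bonds have to be made in `CC[C:6]1=[CH:2][CH:1]=[CH:4]C1.COC(=O)C[CH:5]=[O:8]>>CC[C@@:6]12C[C@@H:4]([CH:1]=[CH:2]1)[C@@H:5](CC(=O)OC)[O:8]2`: C4-C5 and C6-O8. What do these atoms carry? C4 and C6 are the two ends of the diene in the five-membered ring, and C6 bears the ethyl group. C5 is the aldehyde carbon, carrying the chain that ends in the ester group, and O8 is its oxygen. The drawn bonds have to be rewritten as well: C4-C1 drops to a single bond, C2-C6 drops to a single bond and C5-O8 drops to a single bond, while C1-C2 rises to a double bond. As drawn, from left to right, this step is a hetero-Diels-Alder reaction of a diene with a heterodienophile.

What has to be known before any barrier is quoted? First of all, where the structures come from. The saddle point and the minima on both sides were optimised at B3LYP-D3(BJ)/def2-SVP, and every other level here is a single point on those structures. At the saddle point the reacting atoms form a ring of six atoms, and its shape is endo. A barrier is always a barrier at some level. Two questions stay open: how high is it at the geometry's own level, and how far does the number differ at the other levels? Energies are given in electronic energy at B3LYP-D3(BJ)/def2-SVP in the gas phase and a barrier is counted from the separated molecules, unless something else is named.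

The saddle point of this step presents a barrier that comes to 10.7 kcal/mol above the separated molecules, in electronic energy at B3LYP-D3(BJ)/def2-SVP in the gas phase. Over the whole step the calculation finds a -13.9 kcal/mol reaction energy between the separate, relaxed molecules of the two sides, in electronic energy at B3LYP-D3(BJ)/def2-SVP in the gas phase.

Can a single level be trusted with that number unchecked? The next one to ask is PBE0-D3(BJ)/def2-TZVP. On the same structures it returns a barrier that comes to 11.3 kcal/mol above the separated molecules, in electronic energy at PBE0-D3(BJ)/def2-TZVP//B3LYP-D3(BJ)/def2-SVP in the gas phase. The step as a whole carries a -16.8 kcal/mol reaction energy between the separate, relaxed molecules of the two sides, in electronic energy at PBE0-D3(BJ)/def2-TZVP//B3LYP-D3(BJ)/def2-SVP in the gas phase. How large is the shift in the barrier? Set against B3LYP-D3(BJ)/def2-SVP, PBE0-D3(BJ)/def2-TZVP//B3LYP-D3(BJ)/def2-SVP moves the barrier, counted from the separated molecules, by 0.6 kcal/mol: the two values count as about the same; both barriers are in electronic energy in the gas phase.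

One more level remains to be questioned. Its single point yields a barrier that comes to 13.5 kcal/mol above the separated molecules, in electronic energy at ωB97X-D/def2-SVP//B3LYP-D3(BJ)/def2-SVP in the gas phase. For the whole step it yields a -18.7 kcal/mol reaction energy between the separate, relaxed molecules of the two sides, in electronic energy at ωB97X-D/def2-SVP//B3LYP-D3(BJ)/def2-SVP in the gas phase. What is the shift this time? Set against B3LYP-D3(BJ)/def2-SVP, ωB97X-D/def2-SVP//B3LYP-D3(BJ)/def2-SVP raises the barrier, counted from the separated molecules, by 2.8 kcal/mol; both barriers are in electronic energy in the gas phase.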